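`Fc1c(F)c(F)c([C:8]#[N+:5][S-:7])c(F)c1F.C[C:9]#[C:3]C(F)(F)F>>C[c:9]1[s:7][n:5][c:8](-c2c(F)c(F)c(F)c(F)c2F)[c:3]1C(F)(F)F`

`COC(=O)C[C:8]#[N+:5][S-:7].C[C:9]#[C:3]C(F)(F)F>>COC(=O)C[c:8]1[n:5][s:7][c:9](C)[c:3]1C(F)(F)F`

The two reactions drawn here belong to one class: read from left to right, each is a 1,3-dipolar cycloaddition of a nitrile sulfide to an alkyne.

Same in the pentafluorophenyl member and the (methoxycarbonyl)methyl member: the alkyne, and the three-atom nitrile sulfide unit. In the alkyne, C3 and C9 are joined by the triple bond; C9 carries a methyl group and C3 a trifluoromethyl group. The nitrile sulfide is drawn with C8 triple-bonded to N5, the positive charge on N5, and the negative charge on the terminal atom S7.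

Two bonds form, the same two in both members: C8-C3 and S7-C9. None breaks outright: the atoms bonded to each other in the reactants are still bonded to each other in the product. That includes the pairs C8-N5 and C3-C9, which both end up as ring bonds.

The one thing changed is the group on C8. In the pentafluorophenyl member, it is a benzene ring with five fluorines, attached to C8 through a ring carbon. In the (methoxycarbonyl)methyl member, it is a methylene carbon bearing a methyl ester, attached to C8 through that methylene. Either way, the group sits directly on an atom that gains a bond, and none of its own bonds form or break.

Each product contains a five-membered isothiazole ring. Going round it, the atoms run S7, N5, C8, C3, C9. The varied group stays on C8, the trifluoromethyl group on C3 and the methyl group on C9.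

Every barrier below is an electronic energy in the gas phase; the two barriers have the same kind of zero: the separated molecules; each structure is the one optimised at B3LYP-D3(BJ)/def2-SVP, whatever the level of its energy; which barrier is the lower is said only for gaps over 1.0 kcal/mol.

The pentafluorophenyl member's barrier stands at 13.0 kcal/mol and the (methoxycarbonyl)methyl member's at 11.1 kcal/mol at B3LYP/def2-SVP; the (methoxycarbonyl)methyl member's is the lower by 1.9 kcal/mol.

For the pentafluorophenyl member the barrier at B3LYP-D3(BJ)/def2-SVP is 3.6 kcal/mol, for the (methoxycarbonyl)methyl member it is 3.2 kcal/mol: 0.4 kcal/mol apart, and so too close to call.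

Set against B3LYP/def2-SVP, B3LYP-D3(BJ)/def2-SVP moves the pentafluorophenyl member's barrier by -9.4 kcal/mol and the (methoxycarbonyl)methyl member's by -7.9 kcal/mol; the gap between the two, counted as the (methoxycarbonyl)methyl member's barrier less the pentafluorophenyl member's, changes from -1.9 kcal/mol to -0.4 kcal/mol, by 1.5 kcal/mol.

Across 312 counted pairs of 247 reactions in this class, the same change of level moves a barrier by 7.7 kcal/mol in the median and a pair's gap by 0.3 kcal/mol, sizes without sign; eight of ten gaps move by 0.8 kcal/mol or less; of the 111 pairs whose gap is called at B3LYP/def2-SVP, the order at B3LYP-D3(BJ)/def2-SVP is the same in 79, the reverse in 5 and too close to call in 27; the count takes in this pair too.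

As for a further pair of this class, what the gap is at B3LYP/def2-SVP serves as the estimate at B3LYP-D3(BJ)/def2-SVP, and eight of ten stay within 0.8 kcal/mol of that; a barrier by itself moves by 7.7 kcal/mol in the median, at least twice as far as a gap (0.3 kcal/mol); what is counted is what the change of level does to a pair's gap, not the error of either level.

This pair's own move of the gap, 1.5 kcal/mol, lies beyond the 0.8 kcal/mol that covers eight cases of ten; the (methoxycarbonyl)methyl member has the lower barrier at B3LYP/def2-SVP; at B3LYP-D3(BJ)/def2-SVP the two are too close to call.

How often such an estimate holds was counted on some computed cases of the class; for further cases it may hold less often.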